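`Clc1ccccc1[N:6]=[N+:8]=[N-:4].C/[CH:9]=[CH:2]/[N+](=O)[O-]`

The forecaster thought of the nitro group on C2 at once on seeing `Clc1ccccc1[N:6]=[N+:8]=[N-:4].C/[CH:9]=[CH:2]/[N+](=O)[O-]>>C[C@@H:9]1[N:4]=[N:8][N:6](c2ccccc2Cl)[C@H:2]1[N+](=O)[O-]`. The step drawn here, read from left to right, is a 1,3-dipolar cycloaddition of an azide to an alkene. Partner A is `[N-:4]=[N+:8]=[N:6]c1ccccc1Cl`, which bears N4, N6 and N8, and partner B is `C/[CH:9]=[CH:2]/[N+](=O)[O-]`, which bears C2 and C9.

The drawing shows which atoms must meet. N6 carries the chlorinated aryl ring and N4 is the terminal nitrogen of the azide. C2 carries the nitro group and C9 carries the methyl group. Two bonds form, N6-C2 and N4-C9, and the product holds a five-membered ring of C2, C9, N4, N8 and N6.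

How high should the barrier be? The forecaster reasoned that the nitro group would make the alkene strongly electron-poor. It reasoned that the filled orbital of the azide should then meet the empty orbital of the alkene. It thought that the filled orbital would be richest on N6 and the empty one largest on C9. The forecaster judged the drawn pairing of N6 with C2 and N4 with C9 to be mismatched. The forecaster expected a barrier above that of the best pathway for this pair. It also expected the strong reactivity of such an alkene toward azides to keep that barrier in bounds.

How long should the forming bonds be at the saddle point? The forecaster reasoned that the nucleophilic N6 should still lead despite the mismatch. It expected the methyl group to resist bonding at C9. It expected N6-C2 to be the shorter of the two bonds and N4-C9 the longer.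

Where should the transition state sit along the path? The forecaster expected both distances to stay beyond full bond length, with the azide bent and the alkene pyramidalized. It pictured the saddle point roughly midway from start to end and judged it central.

Now to the calculation, and to the saddle point itself. The reacting atoms form a ring of five atoms at the transition state, which has a single imaginary frequency of 402i cm-1. Along the path the bonds change in one stage.

The forming bonds come next. The optimised structure has N6-C2 at 2.11 Å at the transition state. The forecast of 2.10 Å for N6-C2 turned out 0.01 Å too short, which counts as a hit. On the other side of the ring the structure has N4-C9 at 2.01 Å. The forecast of 2.30 Å for N4-C9 turned out 0.29 Å too long. For scale, the finished ring has N6-C2 at 1.42 Å at the product end of the path and N4-C9 at 1.48 Å. The motion across the saddle point can be split between the two bonds: of the stretching of the two forming bonds in the imaginary mode, N4-C9 makes up 61%.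

The next question needs a scale of its own. By bond order is meant the Wiberg bond order in the IAO basis, by charge the IAO charge, at B3LYP-D3(BJ)/def2-SVP. At the saddle point the calculation has N6-C2 with a bond order of 0.32 at the transition state and N4-C9 with a bond order of 0.43. Inside the azide and the alkene the structure shows N6-N8 with a bond order of 1.39, C2-C9 with a bond order of 1.43 and N4-N8 with a bond order of 2.07. N6-C2 has made 31% of its change in bond order, and N4-C9 has made 44% of its change in bond order. On average the two forming bonds stand at 38% of their change in bond order, with a synchronicity of 0.83 at the transition state. The blind forecast that the transition state would be central does not hold: the saddle point is early.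

What does the climb to this structure cost? The level is B3LYP-D3(BJ)/def2-TZVP//B3LYP-D3(BJ)/def2-SVP in the gas phase, the energies are given in electronic energy and a barrier is counted from the complex of the two partners, unless something else is named. Across the whole step the calculation has a -16.0 kcal/mol reaction energy at B3LYP-D3(BJ)/def2-TZVP//B3LYP-D3(BJ)/def2-SVP in the gas phase, in electronic energy, between the minima at the two ends of the path. Reshaping the partners is the price of reaching the saddle point. The electronic distortion energy of partner A at B3LYP-D3(BJ)/def2-SVP in the gas phase, 23.7 kcal/mol, is larger than that of partner B, 9.5 kcal/mol. Between the reshaped partners the calculation finds an electronic interaction energy of -22.3 kcal/mol between the two distorted partners at the transition state at B3LYP-D3(BJ)/def2-SVP in the gas phase. This saddle point carries a 10.9 kcal/mol barrier at B3LYP-D3(BJ)/def2-SVP in the gas phase, in electronic energy, above the separated molecules. It also carries a 19.9 kcal/mol barrier at B3LYP-D3(BJ)/def2-SVP in the gas phase, in electronic energy, above the complex of the two partners. The depth of the complex is no sharp number here: in a double-zeta basis close partners borrow each other's basis functions, and that lowers both the complex and the transition state by a few kcal/mol against the separated molecules.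

The medium comes next. The barrier, counted from the separated molecules, rises by 1.8 kcal/mol on the way from the gas phase into a conductor-like polarizable continuum model of acetonitrile, at B3LYP-D3(BJ)/def2-SVP, in electronic energy. In the second continuum treatment, the barrier, counted from the separated molecules, moves by 0.6 kcal/mol on the way from the gas phase into the SMD (solvation model based on density) continuum model of acetonitrile, at B3LYP-D3(BJ)/def2-SVP, in electronic energy: the two values count as about the same.

The last question is the height of the barrier across methods, on the geometries already optimised. One method gives an 18.0 kcal/mol barrier at B3LYP/6-31G(d)//B3LYP-D3(BJ)/def2-SVP in the gas phase, in electronic energy, above the complex of the two partners. Another brings a 23.0 kcal/mol barrier at M06-2X/6-311+G(d,p)//B3LYP-D3(BJ)/def2-SVP in the gas phase, in electronic energy, above the complex of the two partners. A third brings a 24.6 kcal/mol barrier at ωB97X-D/def2-TZVP//B3LYP-D3(BJ)/def2-SVP in the gas phase, in electronic energy, above the complex of the two partners. The level named at the head of the energies gives a 21.7 kcal/mol barrier at B3LYP-D3(BJ)/def2-TZVP//B3LYP-D3(BJ)/def2-SVP in the gas phase, in electronic energy, above the complex of the two partners. The blind forecast of 19.0 kcal/mol for the barrier in electronic energy above the complex of the two partners at B3LYP-D3(BJ)/def2-TZVP//B3LYP-D3(BJ)/def2-SVP in the gas phase turned out 2.7 kcal/mol too low. With the geometries unchanged, a better level, ωB97M-V/def2-TZVP, gives this step a barrier of 22.7 kcal/mol above the complex of the two partners and a reaction energy of -27.7 kcal/mol.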